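Reacting atoms and their neighbours, as drawn in `C1O[CH:2]=[N:4][C@H:1]2C[C@@H:7]12>>C1O[C@H:2]2[N:4]=[CH:1]C[C@@H:7]12`: C2 carries the ring oxygen and one hydrogen, N4 has no hydrogen and links C2 to C1, and C1 and C7 each carry one hydrogen and share a three-membered ring with an unlabelled methylene. The class of this step gathers steps that start from one molecule, drawn from two public data sets and recomputed at one level, in each of which, as here, a carbon-carbon bond forms, a carbon-carbon bond breaks, a carbon-nitrogen single bond becomes a double bond and a carbon-nitrogen double bond becomes a single bond. Of a structure only the changing bonds, and which of them have an atom in common, decide on membership; 10 non-hydrogen atoms is the largest member's size.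

The reactant has two fused rings. The six-membered one runs through the oxygen, C2, N4, C1, C7 and a second methylene, which joins C7 to the oxygen. The three-membered ring shares the C1-C7 edge with it. C2 and N4 hold the double bond, which leaves C2 bonded to both oxygen and nitrogen. Now the changes. C7-C2 forms. C7-C1 breaks, and the three-membered ring opens. N4-C1 rises to a double bond, and C2-N4 drops to a single bond. At the saddle point C1, C2, N4 and C7 form a ring of four atoms. New in the product `[CH:1]1=[N:4][C@@H:2]2OC[C@@H:7]2C1` are two rings fused along C7-C2: a four-membered ring of oxygen, C2, C7 and the oxygen-bearing methylene, and a five-membered ring of C2, N4, C1, the other methylene and C7. C2 now bears oxygen, nitrogen, C7 and one hydrogen, and C1 bears one hydrogen.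

One level throughout, B3LYP-D3(BJ)/def2-SVP, gas phase, geometries and harmonic frequencies included; in this class one molecule passes through the saddle point; each barrier is taken from the minimum at the reactant end of the path. To the electronic barrier is added the change in zero-point energy, the energy that a molecule's vibrations keep even at absolute zero. This step has an electronic barrier of 89.9 kcal/mol; with zero-point energy it stands at 86.7 kcal/mol: a correction of -3.2 kcal/mol. Counted over 139 of the class's steps, the correction has a median of -2.6 kcal/mol; the middle four fifths reach from -3.7 kcal/mol to -1.7 kcal/mol; the step told here lies inside that range. With 2.6 kcal/mol taken off, the electronic barrier met the barrier with zero-point energy within 1.1 kcal/mol in at least four of five counted steps; the same serves for a further step of the class. Tried on this step: 89.9 kcal/mol with 2.6 kcal/mol taken off comes to 87.3 kcal/mol; the calculation gives 86.7 kcal/mol: 0.6 kcal/mol off, inside the margin.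

How often such an estimate holds was counted on some computed cases of the class; for further cases it may hold less often.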